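Student: What has to happen, bond by bond, for these two molecules to become one ring, and how high is the climb on the way?

Tutor: In the step `CC(=O)/[CH:6]=[N+:7](/C)[CH2-:8].N#C/[CH:3]=[CH:5]\C#N>>CC(=O)[C@@H:6]1[N:7](C)[CH2:8][C@@H:5](C#N)[C@H:3]1C#N`, two bonds have to be made, C6-C3 and C8-C5, and none has to be broken. C3-C5 and C6-N7 each drop to a single bond in the same step.

The step drawn here, read from left to right, is a 1,3-dipolar cycloaddition of an azomethine ylide to an alkene.

Now read the two structures atom by atom. One molecule, `[CH2-:8]/[N+:7](C)=[CH:6]\C(C)=O`, holds the chain of C6, N7 and C8. N7 bears a methyl group and a formal positive charge. C8 is a methylene end with a formal negative charge. C6 bears one hydrogen and a carbonyl group, and that carbonyl group carries a methyl group of its own. The other molecule, `N#C/[CH:3]=[CH:5]\C#N`, has C3 and C5 joined by a double bond, and each of these two carbons bears one cyano group.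

C6 meets C3 and C8 meets C5, so a ring closes through C6, N7, C8, C5 and C3. That ring is what `CC(=O)[C@H:6]1[C@H:3](C#N)[C@H:5](C#N)[CH2:8][N:7]1C` shows, with both formal charges gone and the methyl group still on N7. The transition state of this path is endo, with the cyano group as the reference group, and s-cis at the carbonyl group on C6.

The structures can take us no further, so the calculation has to speak from here on, and its terms come with it. The level is B3LYP-D3(BJ)/def2-SVP in the gas phase, the energies are given in electronic energy and a barrier is counted from the complex of the two partners, unless something else is named. The bond orders are of Wiberg's kind, in the IAO basis. The path runs in one stage.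

Let us follow the path from the reactant end. Look at the atoms C6 and C3, and at the atoms C8 and C5. Once 24% of the stretch of the path in which the bonds change lies behind, the electronic energy at B3LYP-D3(BJ)/def2-SVP in the gas phase has come to 3.7 kcal/mol above the complex of the two partners; C6-C3 measures 2.50 Å (bond order 0.20), C8-C5 measures 2.36 Å (0.25).

Where does the transition state lie? The transition state is reached at 33% of the stretch of the path in which the bonds change.

How high is the climb to it? In the calculation the climb comes out as a 4.1 kcal/mol barrier in electronic energy above the complex of the two partners at B3LYP-D3(BJ)/def2-SVP in the gas phase. Beside it stands a 4.7 kcal/mol barrier in electronic energy above the complex of the two partners at ωB97M-V/def2-TZVP//B3LYP-D3(BJ)/def2-SVP in the gas phase.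

How far have the two forming bonds come at that saddle point? Early or late is judged here by the bond orders: on average the two forming bonds have come 28% of their way at the transition state (early under 40%, late over 60%), which makes it early; the place on the way, in per cent of the stretch, is a second measure.

Return to C6-C3 and C8-C5 for one more look. Once 99% of the stretch of the path in which the bonds change lies behind, the electronic energy at B3LYP-D3(BJ)/def2-SVP in the gas phase has come to 25.8 kcal/mol below the complex of the two partners; C6-C3 measures 1.62 Å (bond order 0.88), C8-C5 measures 1.58 Å (0.92). At 99% of that stretch the path is not yet at its end: the energy there lies 6.8 kcal/mol above the minimum at the product end of the path. The calculation gives a reaction energy of -32.6 kcal/mol in electronic energy between the minima at the two ends of the path at B3LYP-D3(BJ)/def2-SVP in the gas phase. For steps of this kind the more reliable ωB97M-V/def2-TZVP puts the reaction energy about 9 kcal/mol lower than B3LYP-D3(BJ)/def2-SVP does, which would make it about -42 kcal/mol for this step.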